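`C=[C:4]1[CH-:2][C@H:9](C)[N+:6]1(N)N`

The bonds in question are N6-C9 and C2-C9 of the reaction `C=[C:4]1[CH-:2][C@H:9](C)[N+:6]1(N)N>>C=[C:4](/[CH:2]=[CH:9]\C)[N:6](N)N`. A carbon-nitrogen bond breaks and a carbon-carbon single bond becomes a double bond: this pattern the step shares with the other members of its class, steps that start from one molecule, all from a public data set, all recomputed at one level. For the class it counts which bonds change and which of them share an atom, nothing else in the molecule; no member has more than 10 non-hydrogen atoms. The reactant is a neutral molecule with two opposite formal charges, both inside a four-membered ring of N6, C4, C2 and C9. N6 carries the formal positive charge: it is bonded to C4 and C9 and bears two amino groups, four bonds in all. C2 carries the formal negative charge, bears one hydrogen and links C4 to C9. C4 bears an exocyclic methylene group, joined to it by a double bond. C9 is a stereocentre with a methyl group and one hydrogen. N6-C9 breaks, and the ring opens. C2-C9 rises to a double bond. The product is an open chain with no ring and no formal charges. Its new double bond joins C2 and C9, with C4 and the methyl group drawn cis across it. C9 is no longer a stereocentre, and N6 is now a neutral nitrogen with three bonds, to C4 and the two amino groups. Measured from the minimum at the reactant end of the path, the two barriers share one level, B3LYP-D3(BJ)/def2-SVP in the gas phase, which also gave geometries and harmonic frequencies; in this class one molecule passes through the saddle point. Vibrations keep half a quantum each even at absolute zero: the zero-point energy; its change on the way to the saddle point goes into the barrier. In electronic energy the barrier is 10.5 kcal/mol, with zero-point energy 9.2 kcal/mol: this step's correction comes to -1.3 kcal/mol. 74 steps of the class are counted: their median correction is -1.1 kcal/mol, and four of five run from -1.4 kcal/mol to -0.7 kcal/mol; this step's correction lies inside that range. A margin of 0.4 kcal/mol around the electronic barrier less 1.1 kcal/mol took in at least four in five of these steps: keep it for a further step. Tried on this step: 10.5 kcal/mol with 1.1 kcal/mol taken off comes to 9.4 kcal/mol; the calculation gives 9.2 kcal/mol: 0.2 kcal/mol off, inside the margin.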